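`C[C:7]#[N+:9][S-:6].C[N:4]=[CH2:1]`

Student: When this nitrile sulfide meets this imine, which bonds change, and how high is the barrier?

Tutor: Let us take it slowly and start with the bonds. Two bonds have to be made, C7-C1 and S6-N4, in this step: `C[C:7]#[N+:9][S-:6].C[N:4]=[CH2:1]>>C[C:7]1=[N:9][S:6][N:4](C)[CH2:1]1`. None has to be broken outright. C1-N4 drops to a single bond, and C7-N9, drawn triple on the left, is drawn double on the right.

Now read the left-hand molecule along its chain: a methyl carbon, then C7, then N9, then S6. N9 carries the formal positive charge and S6 the formal negative one. In the other molecule, N4 carries a methyl group and is double-bonded to the methylene carbon C1. Each molecule offers two reacting ends: C7 and S6 on one side, C1 and N4 on the other. Join them as drawn, C7 to C1 and S6 to N4, and a ring closes. The product as drawn is a five-membered ring of two carbons, two nitrogens and one sulfur, and it carries no formal charges. In that ring S6 stands between N9 and N4, and C1 stands between N4 and C7, which keeps its methyl group.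

As drawn, from left to right, this step is a 1,3-dipolar cycloaddition of a nitrile sulfide to an imine. This way round is computed here as a rival to the other one; whether partners of these two kinds take it in an experiment is not said here.

Now we go along the path from the reactant end onward, with two conventions in hand. Here energies are given in electronic energy at B3LYP-D3(BJ)/def2-SVP in the gas phase, unless something else is named, and a barrier is counted from the complex of the two partners. Also, charges are IAO charges and bond orders are Wiberg bond orders in the IAO basis. The path runs in one stage.

Keep your eye on two pairs of atoms, C7 with C1 and S6 with N4. 2% into the stretch of the path in which the bonds change, the electronic energy at B3LYP-D3(BJ)/def2-SVP in the gas phase stands at 11.6 kcal/mol above the complex of the two partners; C7-C1 is 2.60 Å long (bond order 0.05), S6-N4 is 2.91 Å long (0.05).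

Where does the transition state lie? The transition state lies at 37% of the stretch of the path in which the bonds change.

How high is the climb to that point? The calculation puts it at a barrier of 19.6 kcal/mol in electronic energy above the complex of the two partners at B3LYP-D3(BJ)/def2-SVP in the gas phase. Beside it stands a barrier of 23.6 kcal/mol in electronic energy above the complex of the two partners at ωB97M-V/def2-TZVP//B3LYP-D3(BJ)/def2-SVP in the gas phase.

How far have the bond changes come at the transition state? Judged by how far the bond changes have come at the transition state, 34% on average (under 40% early, over 60% late), the transition state is early; the per cent of the stretch says where it lies on the way, which is another measure.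

Now look again at the pairs C7 with C1 and S6 with N4. 77% into the stretch of the path in which the bonds change, the electronic energy at B3LYP-D3(BJ)/def2-SVP in the gas phase stands at 0.5 kcal/mol below the complex of the two partners; C7-C1 is 1.56 Å long (bond order 0.93), S6-N4 is 2.29 Å long (0.72).

Note that at 77% of that stretch the path is not yet at its end: the energy there lies 20.5 kcal/mol above the minimum at the product end of the path. For the whole step, the calculation finds a reaction energy in electronic energy between the minima at the two ends of the path at B3LYP-D3(BJ)/def2-SVP in the gas phase that comes to -21.0 kcal/mol. With the geometries unchanged, a better level, ωB97M-V/def2-TZVP, gives this step a reaction energy of -31.5 kcal/mol.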